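Student: Which atoms join when this open chain closes up, and what does each of them carry?

Tutor: Begin with the groups as drawn in `C[C:3]#[N+:9][CH-:4]/[C:7](C)=[N:2]/c1cccc(Cl)c1>>C[c:3]1[n:9][cH:4][c:7](C)[n:2]1-c1cccc(Cl)c1`: C3 carries a methyl group, C7 carries a second methyl group, C4 carries one hydrogen, and N2 carries a phenyl ring with chlorine in the meta position. As drawn, from left to right, this step is a ring closure of a C-imidoyl nitrile ylide to an imidazole.

On the left the molecule is an open chain: C3 is triple-bonded to N9, N9 is singly bonded to C4, C4 is singly bonded to C7, and C7 is double-bonded to N2. N9 bears a formal positive charge and C4 a formal negative charge. On the right stands a neutral imidazole, a five-membered ring with two nitrogen atoms. The one new bond is C3-N2, which closes the ring. No bond breaks. C7-N2 drops to a single bond, and C4-C7 rises to a double bond. C3-N9 is drawn as a triple bond on the left and as a double bond on the right. In the product N2 is bonded to C3, to C7 and to the chlorophenyl ring, and each of its two ring neighbours carries a methyl group.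

Only the level of the energy changes: the geometries are those of B3LYP-D3(BJ)/def2-SVP; reaction energies are differences between the reactant and the product, each at its lowest located minimum; electronic energies in the gas phase are used throughout. The reaction energy of this step is -53.1 kcal/mol at B3LYP/def2-SVP, -55.8 kcal/mol at B3LYP-D3(BJ)/def2-SVP, a shift of -2.7 kcal/mol. For this class (43 counted steps), the shift has its median at -2.1 kcal/mol; -2.8 kcal/mol to -0.8 kcal/mol holds eight of ten; this step, one of those counted, lies inside that span. As to a further step of the class, the class's rule gives its reaction energy at B3LYP-D3(BJ)/def2-SVP as the one at B3LYP/def2-SVP less 2.1 kcal/mol, usually to within 1.3 kcal/mol, that span's farthest reach from its median; it is the shift's spread that the margin measures: how near either level comes to the true value is another matter. For this step the rule yields -53.1 kcal/mol less 2.1 kcal/mol, that is -55.2 kcal/mol; the value computed at B3LYP-D3(BJ)/def2-SVP is -55.8 kcal/mol; the difference, 0.6 kcal/mol, is inside the margin.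

How often such an estimate holds was counted on some computed cases of the class; for further cases it may hold less often.

On the same geometries the more reliable ωB97M-V/def2-TZVP gives this step a reaction energy of -63.1 kcal/mol.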